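`C[C:2]#[N+:3][CH-:10][C:5](Oc1ccccc1)=[C:4](C)[CH3:6]>>C/[CH:2]=[N:3]/[CH:10]=[C:5](/Oc1ccccc1)[C:4](C)=[CH2:6]`

`CCOC(=O)[C:5]([CH-:10][N+:3]#[C:2]C)=[C:4](C)[CH3:6]>>CCOC(=O)/[C:5](=[CH:10]/[N:3]=[CH:2]/C)[C:4](C)=[CH2:6]`

Read from left to right, both reactions drawn here are of one class: each is a [1,6] shift of hydrogen from a methyl group, cis to the dipole on the far carbon of the vinyl group, to the nitrile carbon of a C-vinyl nitrile ylide, giving a 2-azatriene.

Both members share one reacting chain of six heavy atoms: C2, N3, C10, C5, C4 and C6. C2 is the nitrile carbon and bears a methyl group; N3 carries the formal positive charge, and C10, which bears one hydrogen, carries the formal negative charge. C4 and C5 are the two carbons of the vinyl double bond, and C4 bears two methyl groups, one of which is C6, the carbon that holds H6. In each member the H6-C6 bond breaks and the H6-C2 bond forms in the same step. The C4-C5 bond drops to a single bond, while the C6-C4 bond and the C5-C10 bond each rise to a double bond. The carbon-nitrogen triple bond of the reactant stands as a double bond in the product, and both formal charges are gone. The one group that is changed sits on C5. In the phenoxy member, C5 bears an oxygen atom that carries a phenyl ring; in the ethoxycarbonyl member, C5 bears the carbonyl carbon of an ethyl ester. C5 lies two bonds from C6 and three from C2, and it is the atom where the C4-C5 and C5-C10 bonds meet. Each product is an azatriene in which C2 bears the former H6 beside its methyl group, C6 is a methylene end and C4 keeps its other methyl group; the phenoxy or ethoxycarbonyl group stays on C5.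

The zero of both barriers is the reactant at its lowest located minimum; all barriers here are electronic energies from one level, B3LYP-D3(BJ)/def2-SVP; no structure is optimised anew in the solvent model: the geometries are the gas-phase ones; which barrier is the lower is said only for gaps over 1.0 kcal/mol. The barriers in the gas phase are 13.4 kcal/mol for the phenoxy member and 8.5 kcal/mol for the ethoxycarbonyl member, a gap of 4.9 kcal/mol with the ethoxycarbonyl member as the lower. In a conductor-like polarizable continuum model of toluene, the phenoxy member has a barrier of 14.0 kcal/mol and the ethoxycarbonyl member one of 8.8 kcal/mol; the gap is 5.2 kcal/mol, and the lower barrier is the ethoxycarbonyl member's. The change from the gas phase to the conductor-like model of toluene moves the phenoxy member's barrier by +0.6 kcal/mol and the ethoxycarbonyl member's by +0.3 kcal/mol; the gap between the two, counted as the ethoxycarbonyl member's barrier less the phenoxy member's, changes from -4.9 kcal/mol to -5.2 kcal/mol, by 0.3 kcal/mol. For the 162 pairs counted in this class, which 148 reactions make up, a gap moves by 0.1 kcal/mol in the median where a barrier moves by 0.6 kcal/mol (sizes alone), and by 0.3 kcal/mol or less in eight pairs of ten; where the gap is called in the gas phase, in 55 pairs, the order holds in the conductor-like model of toluene in 50, turns in none and is too close to call in 5; the class's count takes in this pair too. Turning to a further pair of the class, the gap in the gas phase carries over to the conductor-like model of toluene as it is, within 0.3 kcal/mol in eight cases of ten; a single barrier is another matter: its median move, 0.6 kcal/mol, is at least twice the gap's, 0.1 kcal/mol; these numbers leave aside how near the continuum model comes to the truth. The gap of this pair moves by 0.3 kcal/mol, which lies within the 0.3 kcal/mol that covers eight cases of ten; the ethoxycarbonyl member has the lower barrier in the gas phase and in the conductor-like model of toluene alike: the order holds.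

How often such an estimate holds was counted on some computed cases of the class; for further cases it may hold less often.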